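I start from the drawing: `FC(F)(F)[C:3]([O:7][CH2:4][CH:5]=[CH2:6])=[S:1]>>FC(F)(F)[C:3](=[O:7])[S:1][CH2:6][CH:5]=[CH2:4]`. C3 carries the trifluoromethyl group, a double bond to S1 and a single bond to O7. O7 carries the allyl chain. C4 is its methylene end, then comes C5, then the terminal C6. On the right side S1 holds that chain through C6, and C3 has its double bond to O7. So S1-C6 forms and O7-C4 breaks. C3-O7 rises to a double bond and S1-C3 drops to a single bond. In the chain, C4-C5 rises to a double bond and C5-C6 drops to a single bond. I commit to that reading. The step drawn here, read from left to right, is a concerted [3,3] rearrangement of an O-allylic thiono compound to the S-allylic thiolo compound. In the calculation S1, C3, O7, C4, C5 and C6 form a ring of six atoms at the transition state, a boat.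

What would one expect from the structures alone? The forecaster reasoned that a carbon-oxygen double bond is much stronger than a carbon-sulfur double bond, so the transition state should come early. The forecaster judged that a large soft sulfur atom would tolerate a long partial bond, which should reinforce that early position. The forecaster argued that the trifluoromethyl group on C3 would make the fragment around C3 a good leaving group, so O7-C4 should change before S1-C6. The forecaster concluded that no intermediate would form and that the path would run in a single stage. It also guessed a figure for the barrier of this boat path.

Now I walk the path. Unless something else is named, an energy here is an electronic energy at B3LYP-D3(BJ)/def2-SVP in the gas phase, and a barrier is counted from the minimum at the reactant end of the path. By bond order is meant the Wiberg bond order in the IAO basis, by charge the IAO charge. The atoms I watch are S1, C6, O7 and C4. In the calculation, at 26% of the stretch of the path in which the bonds change the electronic energy at B3LYP-D3(BJ)/def2-SVP in the gas phase is 23.8 kcal/mol above the minimum at the reactant end of the path, with S1-C6 at 2.67 Å (bond order 0.18), O7-C4 at 1.80 Å (0.56).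

Where does the transition state lie? The transition state lies at 35% of the stretch of the path in which the bonds change. The blind forecast that the transition state would be early does not hold: the two forming and breaking bonds have made 42% of their change in bond order at the transition state, on average: by that measure (under 40% early, over 60% late) it is central; where it lies on the way, in per cent of the stretch, is another measure.

How high is the climb? The calculation gives a barrier of 29.4 kcal/mol in electronic energy above the minimum at the reactant end of the path at ωB97M-V/def2-TZVP//B3LYP-D3(BJ)/def2-SVP in the gas phase. Beside it stands a barrier of 24.9 kcal/mol in electronic energy above the minimum at the reactant end of the path at B3LYP-D3(BJ)/def2-SVP in the gas phase. The blind forecast of 25.0 kcal/mol for the barrier in electronic energy above the minimum at the reactant end of the path at B3LYP-D3(BJ)/def2-SVP in the gas phase came out 0.1 kcal/mol too high, which counts as a hit.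

Do O7-C4 and S1-C6 change together or one after the other? O7-C4 is further along than S1-C6 at the transition state. O7-C4 reaches half of its change at 33% of the stretch of the path in which the bonds change, and S1-C6 reaches half of its change at 50% of that stretch. As to the sequence, the blind forecast that O7-C4 would change before S1-C6 along the path has the numbers leaning for it: they put O7-C4 ahead, though not by enough on every measure for a firm call.

How many stages does the path have? The forecast that the path would run in one stage holds: the path has a single stage.

Next I read S1-C6 and O7-C4 again. In the computed path, at 99% of the stretch of the path in which the bonds change the electronic energy at B3LYP-D3(BJ)/def2-SVP in the gas phase is 4.4 kcal/mol above the minimum at the reactant end of the path, with S1-C6 at 1.96 Å (bond order 0.89), O7-C4 at 2.54 Å (0.02). The point at 99% of that stretch is not the path's end: its energy stands 15.8 kcal/mol above the minimum at the product end of the path. Next comes a reaction energy in electronic energy between the minima at the two ends of the path at B3LYP-D3(BJ)/def2-SVP in the gas phase that comes to -11.4 kcal/mol.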